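In the reaction as drawn, `NC(=O)[c:6]1o[n:8][c:2](N)[cH:5]1>>NC(=O)[C:6]12O[N:8]1[C:2](N)=[CH:5]2`, an amide group sits on C6 and an amino group on C2 of an isoxazole ring. A carbon-nitrogen bond forms, an aromatic carbon-carbon bond becomes a double bond, an aromatic carbon-carbon bond becomes a single bond, an aromatic carbon-nitrogen bond becomes a single bond, an aromatic carbon-oxygen bond becomes a single bond and an aromatic nitrogen-oxygen bond becomes a single bond: this pattern the step shares with the other members of its class, steps that start from one molecule, all from two public data sets, all recomputed alike. In the steps of one class the same bonds change and the same ones share an atom; the members have at most 10 non-hydrogen atoms.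

The reactant is a five-membered ring of C6, the ring oxygen, N8, C2 and C5. The amide carbon is bonded directly to C6, and the amino nitrogen directly to C2. C5 lies between these two substituted carbons and carries the one ring hydrogen. N8 bears no substituent and no hydrogen. C6 and N8 are both bonded to the ring oxygen, and neither formal charge nor a second molecule enters on either side of the arrow. In the step, C6-N8 forms. C6-C5 drops to a single bond, C2-N8 drops to a single bond, and C2-C5 rises to a double bond. The product is bicyclic: the new bond is shared by a three-membered ring of C6, the oxygen and N8 and a four-membered ring of C6, C5, C2 and N8. C6 now bears the amide carbon, the oxygen, N8 and C5; N8 bears C6, the oxygen and C2; the amino group stands on the new double bond at C2, and C5 is its other end.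

Both barriers are electronic energies in the gas phase, counted from the minimum at the reactant end of the path, on geometries from B3LYP-D3(BJ)/def2-SVP. At B3LYP-D3(BJ)/def2-SVP this step's barrier is 91.4 kcal/mol, at ωB97M-V/def2-TZVP 88.9 kcal/mol: a move by -2.5 kcal/mol. The 33 steps of its class computed alike show -3.3 kcal/mol in the median for that change, eight of ten between -4.0 kcal/mol and -2.8 kcal/mol: this step lies over the upper end of that span. In eight of ten or more of these steps the class's median, added to the barrier at B3LYP-D3(BJ)/def2-SVP, gave the barrier at ωB97M-V/def2-TZVP to within 0.7 kcal/mol: on a next step of the class computed alike allow for that much. Taken as it is, this step's barrier at B3LYP-D3(BJ)/def2-SVP misses the one at ωB97M-V/def2-TZVP by 2.5 kcal/mol; the sum with the median, 88.1 kcal/mol, is 0.8 kcal/mol off, outside the allowance. This step belongs to the 33 steps counted.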